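Both reactants carry the groups of interest directly on, or one atom from, the atoms that react. In the ketene `O=[C:3]=[CH:9]Br` the central carbon C3 carries a doubly bonded oxygen and is doubly bonded to C9, and C9 bears one bromine and one hydrogen. In the aldehyde `COC(C[CH:2]=[O:6])OC` the carbon C2 is doubly bonded to O6 and bears one hydrogen and a side chain. That chain runs through a methylene group to an acetal carbon with two methoxy groups. The two molecules are joined at both ends: `O=[C:3]=[CH:9]Br.COC(C[CH:2]=[O:6])OC>>COC(C[C@@H:2]1[C@H:9](Br)[C:3](=O)[O:6]1)OC`. C9-C2 forms and C3-O6 forms, while C9-C3 drops to a single bond and C2-O6 drops to a single bond. The product is a lactone with a four-membered ring. Bromine stays on C9, the side chain stays on C2, and these two carbons end up as neighbours in the ring.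

The fork lies in the relative configuration of those two centres. One path leads to the cis lactone `COC(C[C@H]1OC(=O)[C@H]1Br)OC` and the other to the trans lactone `COC(C[C@H]1OC(=O)[C@@H]1Br)OC`. Both make the same bonds between the same atoms, and they go by the names of their products.

Without any number in hand, one would look at how the two molecules should meet. The forecaster reasoned that O6 would attack C3 while C9 would swing down onto C2. The forecaster pictured a crossed approach that would hold the bromine over the side chain of C2. That arrangement should lead to the cis lactone. The forecaster argued that the bromine lone pairs would interact favourably with positive character developing at C2. The trans lactone would need hydrogen over the side chain and should lose that contact. The forecaster judged that the flexible acetal arm would impose no penalty large enough to overturn this preference. The forecaster expected that the cis lactone path would have the lower barrier and that a definite gap would separate the two paths.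

What follows is electronic energy at ωB97M-V/def2-TZVP on geometries from B3LYP-D3(BJ)/def2-SVP in the gas phase wherever nothing else is named, with each barrier counted from the separated molecules. Taking the order of the two paths, the blind forecast that the cis lactone path would have the lower barrier does not hold: the barrier in electronic energy above the separated molecules at ωB97M-V/def2-TZVP//B3LYP-D3(BJ)/def2-SVP in the gas phase on the cis lactone path, 18.9 kcal/mol, is higher than that on the trans lactone path, 16.3 kcal/mol. The blind forecast of 1.5 kcal/mol for the gap by which the cis lactone path would lie below the other, both barriers taken in electronic energy above the separated molecules at ωB97M-V/def2-TZVP//B3LYP-D3(BJ)/def2-SVP in the gas phase, came out 4.1 kcal/mol too large.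

The barrier in electronic energy above the separated molecules at ωB97M-V/def2-TZVP//B3LYP-D3(BJ)/def2-SVP in the gas phase of the cis lactone path lies 2.6 kcal/mol above that of the trans lactone path, and the trans lactone path is favoured over the cis lactone path, of the paths computed. A second pair of barriers belongs beside these: the barrier in electronic energy above the separated molecules at B3LYP-D3(BJ)/def2-SVP in the gas phase on the trans lactone path, 10.8 kcal/mol, is lower than that on the cis lactone path, 15.2 kcal/mol. The overall change from the reactants to each lactone comes next: the reaction energy in electronic energy between the separate, relaxed molecules of the two sides at ωB97M-V/def2-TZVP//B3LYP-D3(BJ)/def2-SVP in the gas phase on the trans lactone path, -38.6 kcal/mol, is lower than that on the cis lactone path, -36.9 kcal/mol.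

What remains is to ask what separates the two transition states. Their bond orders and charges need a definition at this point: the charges are IAO charges and the bond orders are of Wiberg's kind, in the IAO basis, at B3LYP-D3(BJ)/def2-SVP. Concerning position along the path, the transition state is early in both paths. One group of quantities sets the paths side by side: the two paths are about the same in the share of its change in bond order that C9-C2 has made, the charge on C3 and the charge on C2, all at the transition state. Attention now turns to the bond between the aldehyde oxygen and the central ketene carbon, where the share of its change in bond order that C3-O6 has made at the transition state of the cis lactone path, 37%, is smaller than that at the transition state of the trans lactone path, 45%. Charges come next, beginning at the ketene terminus: the charge on C9 at the transition state of the cis lactone path, -0.37 e, is more positive than that at the transition state of the trans lactone path, -0.40 e. At the aldehyde oxygen, the charge on O6 at the transition state of the cis lactone path, -0.41 e, is more negative than that at the transition state of the trans lactone path, -0.37 e.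

Does the charge on O6 at the transition state go along with the barrier in this pair?

In this pair the lower barrier in electronic energy above the separated molecules at ωB97M-V/def2-TZVP//B3LYP-D3(BJ)/def2-SVP in the gas phase goes with the less negative charge on O6 at the transition state.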